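Which bonds have to be made and broken in `CC[C:7](=[O:9])/[CH:2]=[C:4](/C)[O:8][C:5](=O)SC>>CC/[C:7]([O:9][C:5](=O)SC)=[CH:2]/[C:4](C)=[O:8]`? The step drawn here, read from left to right, is a 1,5-shift of an acyl group between the two oxygens of an enol ester of a 1,3-dicarbonyl compound. O9-C5 is the new bond, and O8-C5 is lost. Now take the reactant, `CC[C:7](=[O:9])/[CH:2]=[C:4](/C)[O:8][C:5](=O)SC`, atom by atom. What is it? An ethyl group sits on a ketone carbon, C7, which carries O9 as a doubly bonded oxygen. C7 is joined to C2, a carbon with one hydrogen, and a double bond joins C2 to C4. C4 bears a methyl group and O8. O8 is a singly bonded oxygen that links C4 to C5, and C5 carries a doubly bonded oxygen and a methylthio group. As drawn, C7 and O8 stand on the same side of the double bond between C2 and C4. Every atom in the molecule is formally neutral.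

Does the change stop at those two bonds? It does not: four further bonds change their order. C7-C2 rises to a double bond. C4-O8 rises to a double bond. O9-C7 drops to a single bond, and C2-C4 drops to a single bond.

What sits at the reacting atoms and takes part in none of this? The ethyl group stays on C7, the methyl group on C4 and the hydrogen on C2, while C5 keeps its doubly bonded oxygen and its methylthio group.

And the product, `CC/[C:7](=[CH:2]/[C:4](C)=[O:8])[O:9][C:5](=O)SC`? What is new in it is the link through O9: O9 now joins C7 to C5, C7 now bears a double bond to C2, and O8 is now the doubly bonded oxygen of a ketone carbon, C4. As drawn, O9 and C4 stand on the same side of the double bond between C7 and C2.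

Counted from the reactant at its lowest located minimum; in this class one molecule passes through the saddle point; all at B3LYP-D3(BJ)/def2-SVP, geometries and harmonic frequencies too, as an ideal gas at 298.15 K and 1 atm. From electronic to Gibbs free energy a barrier adds three changes: zero-point energy, thermal enthalpy, and entropy times minus the temperature. This reaction's barrier: 18.4 kcal/mol in electronic energy, 18.0 kcal/mol in free energy; the correction is -0.4 kcal/mol. Over 213 counted reactions of the class: a median of +0.7 kcal/mol, -0.2 kcal/mol to +1.6 kcal/mol for four in five; here it lies under that range. A margin of 0.9 kcal/mol around the electronic barrier plus 0.7 kcal/mol took in at least four in five of these reactions: keep it for a further reaction. This reaction's own sum, 19.1 kcal/mol, misses the computed 18.0 kcal/mol by 1.1 kcal/mol: outside the margin.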